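`O=[N+]([O-])c1ccc(-c2ccc(-[c:7]3[o:3][c:4](=O)[s:9][n:8]3)o2)cc1`

The bonds that have to break are C7-O3 and S9-C4, both in the heterocycle on the left of `O=[N+]([O-])c1ccc(-c2ccc(-[c:7]3[o:3][c:4](=O)[s:9][n:8]3)o2)cc1>>O=[C:4]=[O:3].O=[N+]([O-])c1ccc(-c2ccc([C:7]#[N+:8][S-:9])o2)cc1`. The step drawn here, read from left to right, is a loss of carbon dioxide from a 1,3,4-oxathiazol-2-one to a nitrile sulfide. The reactant is a neutral molecule of three rings in a row. Its five-membered heterocycle holds, in ring order, C7, O3, C4, S9 and N8. C4 is the carbonyl carbon of this ring: it bears an exocyclic oxygen by a double bond and has O3 and S9 as its ring neighbours. S9 has two neighbours, C4 and N8, and bears no substituent. C7, the ring carbon between O3 and N8, bears the only substituent of the heterocycle, a furan ring bound through a carbon next to the furan oxygen. The other carbon next to that oxygen bears a benzene ring, and the para position of the benzene ring bears a nitro group. This group is drawn with a positive nitrogen and a negative oxygen, the only formal charges of the reactant. All four bonds that change are links of the heterocycle, and no bond forms between atoms that were apart. C7-O3 breaks and S9-C4 breaks, which separates O3, C4 and the carbonyl oxygen from the rest of the molecule and opens the ring to a chain of C7, N8 and S9 on the furan. C4-O3 rises to a double bond, and C4 in `O=C=O` now bears two double bonds to oxygen. In `O=[N+]([O-])c1ccc(-c2ccc([C:7]#[N+:8][S-:9])o2)cc1`, C7-N8 is a triple bond, N8 bears a formal positive charge, and S9, now terminal, bears a formal negative charge. The nitrogen-sulfur bond stays in place, and the furan, the benzene ring and the nitro group are drawn alike on both sides. B3LYP-D3(BJ)/def2-SVP for energies, geometries and harmonic frequencies alike, an ideal gas at 298.15 K and 1 atm; in this class one molecule passes through the saddle point, and barriers count from the reactant at its lowest located minimum. Added here are the changes in zero-point energy and thermal enthalpy and the entropy term, which is minus the temperature times the change in entropy. In electronic energy 35.7 kcal/mol, in free energy 32.0 kcal/mol: this reaction's correction comes to -3.7 kcal/mol. One molecule keeps its translation and nearly all its rotation: the entropy term alone comes to -2.1 kcal/mol. Over 197 counted reactions of the class: a median of -3.4 kcal/mol, -4.0 kcal/mol to -2.9 kcal/mol for four in five; here it lies inside that range. For a further reaction of the class: its electronic barrier less 3.4 kcal/mol, margin 0.6 kcal/mol: enough in at least four of five counted reactions. What the median correction gives here, 32.3 kcal/mol, misses the computed 32.0 kcal/mol by 0.3 kcal/mol: inside the margin. On the same geometries the more reliable ωB97M-V/def2-TZVP gives this step an electronic barrier of 44.3 kcal/mol.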